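`C[C:9](C)=[S+:6][O-:3].COC(OC)[C:2]#[C:5]C`

Two methyl groups sit on C9, one methyl group sits on C5 and a dimethoxymethyl group sits on C2 in the reaction `C[C:9](C)=[S+:6][O-:3].COC(OC)[C:2]#[C:5]C>>COC(OC)[C:2]1=[C:5](C)[O:3][S:6][C:9]1(C)C`. The step drawn here, read from left to right, is a 1,3-dipolar cycloaddition of a sulfine (a thiocarbonyl oxide) to an alkyne. The sulfine `C[C:9](C)=[S+:6][O-:3]` is a chain of three atoms, C9, S6 and O3. C9 is double-bonded to S6 and carries its two methyl groups and no hydrogen. S6 bears a formal positive charge and has two neighbours, C9 and O3. O3 is terminal, is joined to S6 by a single bond as drawn, and bears a formal negative charge. The alkyne `COC(OC)[C:2]#[C:5]C` has a triple bond between C2 and C5, and neither of these carbons bears a hydrogen. The carbon attached to C2 is the central carbon of the dimethoxymethyl group: it bears one hydrogen and two methoxy groups, so two oxygen atoms stand on the direct neighbour of C2. On the other side of the triple bond, C5 bears its methyl group.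

The two ends of the three-atom chain meet the two ends of the triple bond. C9 meets C2, the carbon with the dimethoxymethyl group, and O3 meets C5, the carbon with the methyl group. The bonds C9-C2 and O3-C5 form in the same step, C9-S6 drops to a single bond, and C2-C5 drops to a double bond. At the saddle point the reacting atoms C9, C2, C5, O3 and S6 form a ring.

The product `COC(OC)[C:2]1=[C:5](C)[O:3][S:6][C:9]1(C)C` is a neutral molecule built on a five-membered ring, which runs C2, C5, O3, S6, C9 and closes back to C2. The formal charges on S6 and O3 are absent from the drawn product. In the ring, C5 carries its methyl group and O3, while C2 carries the dimethoxymethyl group and C9. C9 now has four carbon or sulfur neighbours: its two methyl groups, S6 and C2. The dimethoxymethyl group and the methyl groups on C9 and C5 pass through the step unchanged as drawn. At B3LYP-D3(BJ)/def2-SVP in the gas phase: electronic energies, counted from the complex of the two partners; a bond's progress is the share made of its change in Wiberg bond order between the path's two ends. 23.3 kcal/mol up to the saddle point, -49.5 kcal/mol from end to end of the path. At the saddle point C9-C2 measures 2.26 Å (bond order 0.33) and O3-C5 measures 2.18 Å (bond order 0.28). On the mean the two forming bonds have come 30% of their way at the saddle point; the 405 steps of its class computed alike show a median of 30%, eight of ten between 28% and 31%: this step lies at that median. Of these steps the half with a reaction energy of -57.5 kcal/mol or under has its saddle points at a median of 29%, the other half at 30%: within a point of each other: in this class the two halves do not part; this step is of the less downhill half. Three classes, computed alike and ordered by their median reaction energies, each with that median and, behind it, the median of how far the bonds have come at its saddle points: this step's own class, 405 steps: -57.5 kcal/mol, 30%; 120 steps of the kind a propargyl Claisen-type [3,3]-sigmatropic rearrangement to an allene: -24.9 kcal/mol, 38%; 67 steps of the kind a [1,7]-sigmatropic hydrogen shift: -3.7 kcal/mol, 49%. In this step's class the bonds have come within 2 points of the class's median in eight of ten or more of the steps: so much to allow for on a next step of the class. A basis as small as def2-SVP describes oxidised sulfur poorly. With the geometries unchanged, a better level, ωB97M-V/def2-TZVP, gives this step a barrier of 29.5 kcal/mol and a reaction energy of -41.8 kcal/mol. At ωB97M-V/def2-TZVP the median reaction energy for this step's class would be about -50 kcal/mol in place of -57.5 kcal/mol.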